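How much of the barrier to the step `COc1ccc([C:9]2=[CH:4][CH2:8]C[CH2:5]2)cc1>>COc1ccc([C:9]2=[CH:5]C[CH:8]=[CH:4]2)cc1.[H][H]` moves when the aryl group on C9 is exchanged?

Start with the left side of that drawing. The reactant `COc1ccc([C:9]2=[CH:4][CH2:8]C[CH2:5]2)cc1` has a ring of five carbons: C9, C4, C8, one unlabelled methylene carbon and C5, which closes back onto C9. C9 and C4 hold the double bond, and C9 also bears the aryl group. H8 is bonded to C8 and H5 to C5, and these two carbons are both joined to the unlabelled methylene. On the right stand the diene `COc1ccc([C:9]2=[CH:5]C[CH:8]=[CH:4]2)cc1` and the hydrogen molecule `[H][H]`. H8-C8 and C5-H5 break, and H8-H5 forms, in the same step, so that the two hydrogens leave the ring as one molecule. The ring is redrawn along with this: C4-C9 drops to a single bond, C8-C4 rises to a double bond, and C9-C5 rises to a double bond. The unlabelled methylene keeps both of its hydrogens. All of this is common to the series, and the labels are the same in every member, so C5, C4, C8 and C9 can be spoken of for all of them at once.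

What differs is the group on C9. Beside the 4-methoxyphenyl member stand the 2-methoxyphenyl member `COc1ccccc1[C:9]1=[CH:4][CH2:8]C[CH2:5]1`, the 3-methoxyphenyl member `COc1cccc([C:9]2=[CH:4][CH2:8]C[CH2:5]2)c1` and the 4-(methoxycarbonyl)phenyl member `COC(=O)c1ccc([C:9]2=[CH:4][CH2:8]C[CH2:5]2)cc1`. In each, a benzene ring is joined to C9 through one of its carbons, and the varied substituent stands on that benzene ring, outside the five-membered ring. The 2-methoxyphenyl member has the methoxy group on the benzene carbon next to the one bonded to C9. The 3-methoxyphenyl member has it one carbon on, and the 4-methoxyphenyl member has it on the carbon opposite. The drawings therefore allow two groupings. Three members carry one group in three places, and two members, the 4-methoxyphenyl and the 4-(methoxycarbonyl)phenyl, carry two different groups in one place. The 4-methoxyphenyl member belongs to both groupings. One thing more can be read off the drawings: C9 is itself a carbon whose bonds are redrawn, C5 is bonded directly to C9, and C8 is reached from C9 through C4.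

Three questions are open. How high is the barrier in each member? Does another quantity change along with it from member to member? And does the place of the aryl group, beside C5, show in the two breaking bonds at the saddle point?

The first question calls for energies. Unless something else is named, an energy here is an electronic energy at ωB97M-V/def2-TZVP on geometries from B3LYP-D3(BJ)/def2-SVP in the gas phase, and a barrier is counted from the reactant at its lowest located minimum. In rising order of the barrier in electronic energy above the reactant at its lowest located minimum at ωB97M-V/def2-TZVP//B3LYP-D3(BJ)/def2-SVP in the gas phase: the 2-methoxyphenyl member, 64.5 kcal/mol, and the 4-(methoxycarbonyl)phenyl member, 64.5 kcal/mol, and the 3-methoxyphenyl member, 64.6 kcal/mol, and the 4-methoxyphenyl member, 64.7 kcal/mol, about the same. The calculation finds a range of 0.2 kcal/mol between the lowest and the highest value of the barrier in electronic energy above the reactant at its lowest located minimum at ωB97M-V/def2-TZVP//B3LYP-D3(BJ)/def2-SVP in the gas phase in the series.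

The next quantity is the reaction energy, which compares the reactant with the diene and the hydrogen molecule on the other side. Does it change from member to member along with the barrier? In rising order of the reaction energy in electronic energy between the separate, relaxed molecules of the two sides at ωB97M-V/def2-TZVP//B3LYP-D3(BJ)/def2-SVP in the gas phase: the 3-methoxyphenyl member, 33.0 kcal/mol, and the 4-methoxyphenyl member, 33.1 kcal/mol, and the 2-methoxyphenyl member, 33.2 kcal/mol, and the 4-(methoxycarbonyl)phenyl member, 33.2 kcal/mol, about the same.

Now the saddle point itself, where by bond order is meant the Wiberg bond order in the IAO basis, at B3LYP-D3(BJ)/def2-SVP. The transition state is central in all four members. Take the forming bond and the breaking bonds one at a time. H8-H5 stands at 49% of its change in bond order at the transition state of the 4-methoxyphenyl member, H8-C8 stands at 59% of its change in bond order, and C5-H5 stands at 57% of its change in bond order. The three forming and breaking bonds have made 55% of their change in bond order on average. Does a change of group, with the place kept, move that average? The three forming and breaking bonds have made 55% of their change in bond order on average at the transition state of the 4-(methoxycarbonyl)phenyl member. And a change of place, with the group kept? The three forming and breaking bonds have made 55% of their change in bond order on average at the transition state of the 2-methoxyphenyl member, and the three forming and breaking bonds have made 55% of their change in bond order on average at the transition state of the 3-methoxyphenyl member.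

The third question concerns H8-C8 and C5-H5. C5 is the carbon bonded to C9, and C8 lies beyond C4. Does the bond at the carbon beside the aryl group differ in its progress from the other one? H8-C8 stands at 59% of its change in bond order, and C5-H5 stands at 58% of its change in bond order. At the transition state of the 3-methoxyphenyl member, H8-C8 and C5-H5 are about equally far along. At the transition state of the 2-methoxyphenyl member, H8-C8 and C5-H5 are about equally far along, and at the transition state of the 4-methoxyphenyl member, H8-C8 and C5-H5 are about equally far along. H8-C8 and C5-H5 are about equally far along at the transition state of the 4-(methoxycarbonyl)phenyl member.

How evenly do the bonds change in each member? One figure for this is the synchronicity. The calculation has a synchronicity of 0.95 at the transition state of the 2-methoxyphenyl member and a synchronicity of 0.95 at the transition state of the 3-methoxyphenyl member. Beside these stand a synchronicity of 0.94 at the transition state of the 4-methoxyphenyl member and a synchronicity of 0.94 at the transition state of the 4-(methoxycarbonyl)phenyl member.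

One geometric question remains. How close have the two hydrogens come to one another, and how far has H5 moved from C5? The optimised structures have 0.99 Å for H8-H5 and 1.56 Å for C5-H5 at the transition state of the 2-methoxyphenyl member, and 0.99 Å for H8-H5 and 1.56 Å for C5-H5 at the transition state of the 3-methoxyphenyl member. The two remaining members have 0.99 Å for H8-H5 and 1.56 Å for C5-H5 at the transition state of the 4-methoxyphenyl member, and 0.98 Å for H8-H5 and 1.56 Å for C5-H5 at the transition state of the 4-(methoxycarbonyl)phenyl member.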